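Question: how does dihydrogen add across the carbon and the oxygen of `N[C:5](=[NH2+])[NH:6][O-:8]` to give `NC(N)NO`, how high is the barrier, and what does the transition state look like?

The forecaster thought at once of a splitting of dihydrogen into a proton and a hydride. It reasoned that the negatively charged oxygen O8 would act as a strong base and pull Ha away as a proton. The forecaster pictured Hb being pushed as a hydride onto C5, and it mistakenly thought that the three nitrogens around the positively charged carbon should make that carbon ready to accept it, when in fact their lone pairs stabilise the charge and make the carbon a poorer hydride acceptor. The forecaster argued that the separated charges of the starting molecule would disappear in the neutral product, and that the step should therefore release a good deal of energy. From this the forecaster inferred that the transition state should come early. The dihydrogen bond was expected to be only moderately stretched there, and the new bond from oxygen to hydrogen was expected to be still long. The forecaster also reasoned that the charges would polarise dihydrogen, and that this should keep the barrier moderate.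

Now to the answer as the structures and the calculation give it. The names come first: partner A is `N[C:5](=[NH2+])[NH:6][O-:8]`, which bears C5, N6 and O8, and partner B is `[H][H]`, which bears Ha and Hb. As drawn, three things must happen. C5-Hb forms, O8-Ha forms, and Hb-Ha breaks. In the starting molecule C5 is bonded to three nitrogens, one of them N6, and N6 carries O8. The carbon that receives Hb and the oxygen that receives Ha are thus separated by a single atom, and both ends of the small molecule can be reached by the same partner.

The geometry of the saddle point is taken bond by bond, starting with the bond that is given up. At the start, the optimised structure has Hb-Ha measuring 0.77 Å at the reactant end of the path. At the saddle point the calculation finds Hb-Ha measuring 1.02 Å at the transition state. On this distance, the forecast of 0.95 Å for Hb-Ha is 0.07 Å shorter than the calculated value and counts as a hit. Next is the bond to oxygen, for which the same structure shows O8-Ha measuring 1.26 Å, on its way to O8-Ha measuring 0.98 Å at the product end of the path. The blind forecast of 1.40 Å for O8-Ha at the transition state is 0.14 Å longer than the calculated value and counts as a hit. The third distance belongs to the carbon end, with C5-Hb measuring 1.77 Å. The saddle point is characterised by a single imaginary frequency of 1350i cm-1. The motion along it can be divided among the bonds: of the stretching of the three forming and breaking bonds in the imaginary mode, Hb-Ha makes up 42%, and of the stretching of the three forming and breaking bonds in the imaginary mode, O8-Ha makes up 40%.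

An energy needs a convention, stated once: what follows is electronic energy at M06-2X/def2-TZVP on geometries from B3LYP-D3(BJ)/def2-SVP in the gas phase wherever nothing else is named, with each barrier counted from the separated molecules. The climb to the saddle point comes out as a 25.8 kcal/mol barrier in electronic energy above the separated molecules at M06-2X/def2-TZVP//B3LYP-D3(BJ)/def2-SVP in the gas phase. For this height, the blind forecast of 22.0 kcal/mol for the barrier in electronic energy above the separated molecules at M06-2X/def2-TZVP//B3LYP-D3(BJ)/def2-SVP in the gas phase lies 3.8 kcal/mol under the calculated value.

What remains is where on the path the saddle point lies, and that is read from bond orders. A definition is needed here: by bond order is meant the Wiberg bond order in the IAO basis, by charge the IAO charge, at B3LYP-D3(BJ)/def2-SVP. For the bond being given up, Hb-Ha has covered 51% of the way to its product bond order at the transition state. For the bond to oxygen, O8-Ha has covered 49% of the way to its product bond order. For the bond to carbon, C5-Hb has covered 32% of the way to its product bond order. Over the set, the three forming and breaking bonds have made 44% of their change in bond order on average. Regarding the place of the transition state on the path, the blind forecast that the transition state would be early does not hold: the saddle point is central.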